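Student: If a paper quotes one barrier for this rearrangement, how far does that number depend on the level that produced it?

Tutor: Begin with the ring of atoms in which the bonds change. Follow the chain in `O=[N+]([O-])c1ccc([C@H:3]([C:9]#[CH:8])[O:2][CH:7]=[CH2:6])cc1`: C3 carries the aryl group and is bonded to O2, O2 to C7, C7 to C6 of the vinyl group. On its other side C3 is bonded to C9, and C9 to the terminal alkyne carbon C8. That leaves the ends C6 and C8 unbonded in the reactant. At the saddle point the reacting atoms O2, C3, C9, C8, C6 and C7 form a ring of six atoms.

Now read the changes off the drawn structures. C6-C8 forms and O2-C3 breaks. C7-O2 rises to a double bond, which gives the aldehyde group. C3-C9 rises to a double bond. C6-C7 drops to a single bond. The triple bond C9-C8 is drawn as a double bond in the product, and C3, C9 and C8 make up the allene in `O=CCC=C=Cc1ccc([N+](=O)[O-])cc1`. The nitro group and its benzene ring are drawn the same on both sides.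

The saddle point and the minima on both sides were optimised at B3LYP-D3(BJ)/def2-SVP, and every other level is a single point on those structures. Two questions are open. How high is the barrier at each of these levels? And how many kilocalories per mole separate each of them from the geometry's own level?

A convention comes before any energy: barriers are counted from the reactant at its lowest located minimum; unless something else is named they are given in electronic energy, in the gas phase, at B3LYP-D3(BJ)/def2-SVP.

For the barriers, keeping the structures of the saddle point and of the minima on both sides as B3LYP-D3(BJ)/def2-SVP gave them, the barrier in electronic energy above the reactant at its lowest located minimum in the gas phase is 23.8 kcal/mol at B3LYP-D3(BJ)/def2-SVP, 22.6 kcal/mol at B3LYP/6-31G(d), 30.6 kcal/mol at M06-2X/6-311+G(d,p), 25.1 kcal/mol at PBE0-D3(BJ)/def2-TZVP, 31.7 kcal/mol at ωB97X-D/def2-SVP and 30.1 kcal/mol at ωB97X-D/def2-TZVP.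

The reaction energies get a paragraph of their own. The geometry's own level yields a -31.2 kcal/mol reaction energy in electronic energy between the separate, relaxed molecules of the two sides at B3LYP-D3(BJ)/def2-SVP in the gas phase. The next level in the same order has a -33.6 kcal/mol reaction energy in electronic energy between the separate, relaxed molecules of the two sides at B3LYP/6-31G(d)//B3LYP-D3(BJ)/def2-SVP in the gas phase. Then comes a -25.3 kcal/mol reaction energy in electronic energy between the separate, relaxed molecules of the two sides at M06-2X/6-311+G(d,p)//B3LYP-D3(BJ)/def2-SVP in the gas phase. After it stands a -30.9 kcal/mol reaction energy in electronic energy between the separate, relaxed molecules of the two sides at PBE0-D3(BJ)/def2-TZVP//B3LYP-D3(BJ)/def2-SVP in the gas phase. The two remaining levels share a name up to the basis set, and the calculation finds a -30.4 kcal/mol reaction energy in electronic energy between the separate, relaxed molecules of the two sides at ωB97X-D/def2-SVP//B3LYP-D3(BJ)/def2-SVP in the gas phase and a -28.9 kcal/mol reaction energy in electronic energy between the separate, relaxed molecules of the two sides at ωB97X-D/def2-TZVP//B3LYP-D3(BJ)/def2-SVP in the gas phase.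

Now the shifts of the barrier, level by level in that order. Going from B3LYP-D3(BJ)/def2-SVP to B3LYP/6-31G(d)//B3LYP-D3(BJ)/def2-SVP, in electronic energy in the gas phase, lowers the barrier, counted from the reactant at its lowest located minimum, by 1.2 kcal/mol. Going from B3LYP-D3(BJ)/def2-SVP to M06-2X/6-311+G(d,p)//B3LYP-D3(BJ)/def2-SVP, in electronic energy in the gas phase, raises the barrier, counted from the reactant at its lowest located minimum, by 6.9 kcal/mol. Going from B3LYP-D3(BJ)/def2-SVP to PBE0-D3(BJ)/def2-TZVP//B3LYP-D3(BJ)/def2-SVP, in electronic energy in the gas phase, raises the barrier, counted from the reactant at its lowest located minimum, by 1.3 kcal/mol. Going from B3LYP-D3(BJ)/def2-SVP to ωB97X-D/def2-SVP//B3LYP-D3(BJ)/def2-SVP, in electronic energy in the gas phase, raises the barrier, counted from the reactant at its lowest located minimum, by 8.0 kcal/mol. Going from B3LYP-D3(BJ)/def2-SVP to ωB97X-D/def2-TZVP//B3LYP-D3(BJ)/def2-SVP, in electronic energy in the gas phase, raises the barrier, counted from the reactant at its lowest located minimum, by 6.4 kcal/mol.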